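`C[C:2]#[N+:1][O-:6].CO/[CH:7]=[CH:4]\C`

Notes to self on what a quoted barrier stands for, using one cycloaddition. The ring in which the bonds change has five atoms: C2, N1 and O6 from `CC#[N+][O-]`, C4 and C7 from `C/C=C\OC`. Labelled, the step is `C[C:2]#[N+:1][O-:6].CO/[CH:7]=[CH:4]\C>>CO[C@@H:7]1[O:6][N:1]=[C:2](C)[C@@H:4]1C`. Two bonds form: C2-C4 is a new bond, and O6-C7 is a new bond. In the drawing, C2-N1 drops to a double bond and C4-C7 drops to a single bond. C7 carries the methoxy group, C4 a methyl group, C2 the other methyl group. The product `CO[C@@H]1ON=C(C)[C@@H]1C` keeps all of these on its ring.

There is one saddle point here, but how many numbers can be called its barrier? How high is each, and which way does each correction go?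

Convention before anything else: what follows is electronic energy at ωB97M-V/def2-TZVP on geometries from B3LYP-D3(BJ)/def2-SVP in the gas phase wherever nothing else is named, with each barrier counted from the separated molecules. With that fixed, the starting figure for the saddle point is a barrier of 12.5 kcal/mol in electronic energy above the separated molecules at ωB97M-V/def2-TZVP//B3LYP-D3(BJ)/def2-SVP in the gas phase.

Now walk through the kinds of energy. Zero-point energy is the vibrational energy that a molecule still holds in its ground vibrational state, even at absolute zero. For this correction, going from electronic energy to electronic energy with zero-point energy at B3LYP-D3(BJ)/def2-SVP in the gas phase raises the barrier, counted from the separated molecules, by 1.1 kcal/mol. Quoted that way, the same saddle point has a barrier of 13.7 kcal/mol in electronic energy with zero-point energy above the separated molecules at ωB97M-V/def2-TZVP//B3LYP-D3(BJ)/def2-SVP in the gas phase.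

Next the thermal terms. On that move, going from electronic energy to enthalpy at B3LYP-D3(BJ)/def2-SVP in the gas phase moves the barrier, counted from the separated molecules, by 0.4 kcal/mol, which counts as about the same. The value to write down is a barrier of 12.9 kcal/mol in enthalpy above the separated molecules at ωB97M-V/def2-TZVP//B3LYP-D3(BJ)/def2-SVP in the gas phase.

Then free energy, where two molecules become one species at the saddle point. What does that do to the number? In the frequency calculation, going from electronic energy to free energy (harmonic, 1 atm) at B3LYP-D3(BJ)/def2-SVP in the gas phase raises the barrier, counted from the separated molecules, by 13.3 kcal/mol. The result is a barrier of 25.8 kcal/mol in free energy (harmonic, 1 atm) above the separated molecules at ωB97M-V/def2-TZVP//B3LYP-D3(BJ)/def2-SVP in the gas phase.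

Standard state is a separate choice. At the other concentration convention, going from electronic energy to free energy (harmonic, 1 M) at B3LYP-D3(BJ)/def2-SVP in the gas phase raises the barrier, counted from the separated molecules, by 11.4 kcal/mol. This prints as a barrier of 23.9 kcal/mol in free energy (harmonic, 1 M) above the separated molecules at ωB97M-V/def2-TZVP//B3LYP-D3(BJ)/def2-SVP in the gas phase.

Last, the treatment of the low modes. With the changed treatment, going from electronic energy to free energy (low modes after Grimme, 1 atm) at B3LYP-D3(BJ)/def2-SVP in the gas phase raises the barrier, counted from the separated molecules, by 13.2 kcal/mol. Whenever I quote a free-energy barrier for this step, I need to say which of these it is; the one I will carry forward is a barrier of 25.8 kcal/mol in free energy (low modes after Grimme, 1 atm) above the separated molecules at ωB97M-V/def2-TZVP//B3LYP-D3(BJ)/def2-SVP in the gas phase.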